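`C[S@:1](=O)[O:2][CH2:6][C:4]#[C:7]c1ccc(Br)cc1`

The sulfur S1 of the reactant `C[S@:1](=O)[O:2][CH2:6][C:4]#[C:7]c1ccc(Br)cc1` carries a methyl group and a doubly bonded oxygen, and its third neighbour, O2, links it to the methylene carbon C6; C6 stands on the alkyne carbon C4, whose triple-bond partner C7 bears a para-bromophenyl ring. The product is `C[S@:1](=O)(=[O:2])[C:7](c1ccc(Br)cc1)=[C:4]=[CH2:6]`. The step drawn here, read from left to right, is a [2,3] rearrangement of a propargyl sulfinate to an allenyl sulfone. S1 has three bonded neighbours in the reactant and four in the product, the new one being C7: C7-S1 forms, joining the sulfur to the aryl-bearing end of the alkyne. C6-O2 breaks, and O2 remains bonded to S1 alone. O2-S1 rises to a double bond, which gives the sulfone its two doubly bonded oxygens. In the carbon chain, C4-C6 rises to a double bond and C7-C4 drops from a triple to a double bond. C4 is the middle carbon of the allene, with C6 as its methylene end and C7 as the end bearing the sulfonyl group and the aryl ring. At the saddle point the reacting atoms S1, O2, C6, C4 and C7 form a ring of five atoms. Each barrier stands above the reactant at its lowest located minimum; every structure stays as optimised in the gas phase; a solvent model changes the energy alone; every barrier here is an electronic energy at B3LYP-D3(BJ)/def2-SVP. For this step the calculation gives a barrier of 33.8 kcal/mol in the gas phase and of 32.3 kcal/mol in a conductor-like polarizable continuum model of toluene; the shift with the change of medium is -1.5 kcal/mol. Looking at all 79 counted steps of this class, the median of the shifts is -1.0 kcal/mol, and -1.6 kcal/mol to -0.7 kcal/mol is the span of eight in ten; this step is one of the counted; it lies within that span. For a further step that belongs to this class, to get the barrier in the conductor-like model of toluene, take 1.0 kcal/mol off the one in the gas phase, plus or minus 0.6 kcal/mol, the farthest that the span runs from its median; no error of a continuum model is in that margin, only the spread of the shift; with 0.6 kcal/mol of margin on 1.0 kcal/mol, eight cases of ten share the sign of the shift, while its size runs from -1.6 kcal/mol to -0.7 kcal/mol. On the present step 33.8 kcal/mol less 1.0 kcal/mol comes out at 32.8 kcal/mol; the barrier computed in the conductor-like model of toluene is 32.3 kcal/mol, and that leaves 0.5 kcal/mol, inside the margin; with nothing taken off the gap would be 1.5 kcal/mol. Oxidised sulfur needs a larger basis than def2-SVP. B3LYP-D3(BJ)/def2-SVP puts this step's gas-phase barrier too high: on the same geometries ωB97M-V/def2-TZVP gives 28.3 kcal/mol.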